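Before trusting a number, ask what changes. In the reactant `C[N-:2][N+:3]([C:6](=O)O)=[CH2:7]` the carbon C6 of the carboxylic acid group sits on the positively charged N3, which also carries the methylene carbon C7 by a double bond. The neighbouring N2 bears the negative charge. In the product `C[N:2]([C:6](=O)O)[N:3]=[CH2:7]` the same C6 sits on N2, and both formal charges are gone. Read off the drawings, N2-C6 forms and C6-N3 breaks. The acid group moves from one nitrogen to the one next to it, within one molecule. Which other reactions change the same bonds, and what can they tell about this one?

The members of the class share this much: N2-C6 forms, C6-N3 breaks, and C7-N3 changes its bond order, from one reactant molecule, in the RGD1 data set, computed anew at B3LYP-D3(BJ)/def2-SVP. Nothing else is shared by rule. The numbers of the class are counted over 38 of the reactions of this class from the RGD1 data set that we have computed anew, each with a path of our own that joins its two ends.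

A sceptic asks at once how good such a collection is as a guide. An energy needs its convention beforehand: unless something else is named, an energy here is an electronic energy at ωB97M-V/def2-TZVP on geometries from B3LYP-D3(BJ)/def2-SVP in the gas phase, and a barrier is counted from the minimum at the reactant end of the path. How close does the card come when it is tried on its own members? The test yields a mean absolute error of 16.0 kcal/mol for the card's own estimate of the barrier in electronic energy (the median of the other members), each member left out in turn. How often does it land close by? The count says that for 11% of the members the left-out estimate lies within two kcal/mol of the calculated barrier.

With that warning in mind, where does the class lie? The anchor is a median barrier of the class of 57.8 kcal/mol in electronic energy above the minimum at the reactant end of the path. Where does its bottom end lie? There the card has a 10th-percentile barrier of the class of 24.8 kcal/mol. And the energy change from end to end? The card holds a median reaction energy of the class of 20.4 kcal/mol in electronic energy.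

What does this give for the present case, before its own saddle point is consulted? Here the class card's estimate of 58.4 kcal/mol for the barrier in electronic energy above the minimum at the reactant end of the path at ωB97M-V/def2-TZVP//B3LYP-D3(BJ)/def2-SVP in the gas phase, made without this reaction, came out 33.3 kcal/mol too high. The number that the estimate was aiming at is the reaction's own: the path computed for this acid-group shift has a barrier of 25.1 kcal/mol in electronic energy above the minimum at the reactant end of the path at ωB97M-V/def2-TZVP//B3LYP-D3(BJ)/def2-SVP in the gas phase. What lies at the other end of the path? Between its end points the calculation finds a reaction energy of -36.8 kcal/mol in electronic energy between the minima at the two ends of the path at ωB97M-V/def2-TZVP//B3LYP-D3(BJ)/def2-SVP in the gas phase.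

Energies are one test; geometry is another. How long are the two changing bonds at the saddle points of the class? For the breaking bond the card has a median C6-N3 length of 1.75 Å at the transition states of the class, and for the forming bond a 90th-percentile N2-C6 length of 2.02 Å. How do the card's estimates of length do for this reaction? For the new bond, the class card's estimate of 1.72 Å for N2-C6 at the transition state, made without this reaction, came out 0.01 Å too short. For the old bond, the class card's estimate of 1.75 Å for C6-N3 at the transition state, made without this reaction, came out 0.22 Å too long. The optimised saddle point itself has N2-C6 at 1.73 Å and C6-N3 at 1.53 Å at the transition state. Which of the two is the longer there? In this structure C6-N3 at the transition state, 1.53 Å, is shorter than N2-C6, 1.73 Å. Lengths of unlike bonds say nothing directly on progress, and for that a measure is needed: by bond order is meant the Wiberg bond order in the IAO basis, at B3LYP-D3(BJ)/def2-SVP. On that measure, at the transition state, C6-N3 is less advanced than N2-C6. Where along the path does the saddle point stand? By the computed path, this is an early transition state.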